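Question: for the addition of `N#C/[CH:9]=[CH:1]\C#N` to `[CH2:2]=[CH:3]/[CH:4]=[CH:6]/SC`, how high is the barrier, and how does its value depend on the level of theory that is applied to one set of structures?

The bonds change within a ring of six reacting atoms at the saddle point: C2, C3, C4 and C6 of the diene `CS/[CH:6]=[CH:4]/[CH:3]=[CH2:2]`, and C9 and C1 of its partner `N#C/[CH:9]=[CH:1]\C#N`, each of which bears a cyano group. C6 carries the methylthio group, and C2 is the methylene end. Reading the drawn structures forward, C2-C9 forms and C6-C1 forms. C2-C3 drops to a single bond, C4-C6 drops to a single bond, and C9-C1 drops to a single bond. C3-C4 rises to a double bond. The product is `CS[C@H]1C=CC[C@@H](C#N)[C@H]1C#N`, a cyclohexene with the methylthio group and the two cyano groups on three neighbouring ring carbons. The transition state located is the endo one.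

What remains open cannot be read off the drawings. How high does the saddle point lie above the two molecules? What does each further level make of the same step?

A convention comes before any value: energies are given in electronic energy at B3LYP-D3(BJ)/def2-SVP in the gas phase, unless something else is named, and a barrier is counted from the separated molecules. The saddle point and the minima on both sides were optimised at that level, and the other two levels are single points on those structures.

At the geometry's own level the calculation finds a 6.7 kcal/mol barrier in electronic energy above the separated molecules at B3LYP-D3(BJ)/def2-SVP in the gas phase. The product side comes out as a -42.4 kcal/mol reaction energy in electronic energy between the separate, relaxed molecules of the two sides at B3LYP-D3(BJ)/def2-SVP in the gas phase.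

Next in line, the single points yield a 9.8 kcal/mol barrier in electronic energy above the separated molecules at M06-2X/6-311+G(d,p)//B3LYP-D3(BJ)/def2-SVP in the gas phase. Against the geometry's own level, going from B3LYP-D3(BJ)/def2-SVP to M06-2X/6-311+G(d,p)//B3LYP-D3(BJ)/def2-SVP, in electronic energy in the gas phase, raises the barrier, counted from the separated molecules, by 3.2 kcal/mol. For the whole step the result is a -47.4 kcal/mol reaction energy in electronic energy between the separate, relaxed molecules of the two sides at M06-2X/6-311+G(d,p)//B3LYP-D3(BJ)/def2-SVP in the gas phase.

The third set of single points has a 12.3 kcal/mol barrier in electronic energy above the separated molecules at ωB97X-D/6-311+G(d,p)//B3LYP-D3(BJ)/def2-SVP in the gas phase. With it goes a -47.0 kcal/mol reaction energy in electronic energy between the separate, relaxed molecules of the two sides at ωB97X-D/6-311+G(d,p)//B3LYP-D3(BJ)/def2-SVP in the gas phase. As for the shift, going from B3LYP-D3(BJ)/def2-SVP to ωB97X-D/6-311+G(d,p)//B3LYP-D3(BJ)/def2-SVP, in electronic energy in the gas phase, raises the barrier, counted from the separated molecules, by 5.6 kcal/mol.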